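`N[CH:6]=[O:2].O=[C:9]1O[CH2:7]1`

Formamide brings an amino group and one hydrogen on C6, which is double-bonded to O2, while its partner is a lactone with a ring of three atoms, C9, C7 and one oxygen, with a carbonyl oxygen on C9 and two hydrogens on the methylene carbon C7: `N[CH:6]=[O:2].O=[C:9]1O[CH2:7]1>>N[CH:6]1[O:2][C:9](=O)O[CH2:7]1`. A carbon-carbon bond forms, a carbon-oxygen bond forms, a carbon-carbon bond breaks and a carbon-oxygen double bond becomes a single bond: this step and the other members of its class, steps that start from two molecules, taken from a public data set and computed anew, share this pattern of bonds. Of a structure only the changing bonds, and which of them have an atom in common, decide on membership; 10 non-hydrogen atoms is the largest member's size. The two molecules are joined through two pairs of atoms, C6 with C7 and O2 with C9. C6-C7 forms, and this new bond ties the methylene end of the lactone to the formamide carbon. C9-O2 forms, and this new bond ties the formamide oxygen to the lactone carbonyl carbon. C7-C9 breaks, and the three-membered ring opens at its carbon-carbon side. C6-O2 drops to a single bond. At the saddle point, C6, C7, C9 and O2 form a ring of four atoms. The product is a cyclic carbonate with a new ring of five atoms: C6, O2, C9, the old ring oxygen and C7. C9 now bears three oxygens, C6 bears the amino group, one hydrogen, O2 and C7, and O2 bridges C6 and C9. Electronic energies in the gas phase, barriers from the separated molecules; both levels on geometries from B3LYP-D3(BJ)/def2-SVP. This step's barrier is 46.3 kcal/mol at M06-2X/def2-TZVP and 47.9 kcal/mol at ωB97M-V/def2-TZVP: it moves by +1.6 kcal/mol. For that change the class's median is +0.9 kcal/mol over 73 steps computed alike; eight of ten lie between -0.5 kcal/mol and +1.5 kcal/mol; this step lies over the upper end of that span. The class moves by +0.9 kcal/mol in the median, by less than its allowance; on a single step the median may help or not; for a next step computed alike expect the barrier at ωB97M-V/def2-TZVP within 1.4 kcal/mol of its barrier at M06-2X/def2-TZVP plus the class's median: eight of ten or more of the counted steps lay inside. Taken as it is, this step's barrier at M06-2X/def2-TZVP misses the one at ωB97M-V/def2-TZVP by 1.6 kcal/mol; once the median is added the distance is 0.7 kcal/mol (the sum: 47.2 kcal/mol): within the allowance; the allowance is the longer of the span's two sides from the median, so a step beyond the end nearer the median can still lie within the allowance. This step is itself among the 73 steps counted.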